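In the reaction `C[Si:2](C)(C)[C@H:6]1[CH:8]=[CH:3][CH:4]=[C:7]1[N+](=O)[O-]>>C[Si:2](C)(C)[C@@H:8]1[CH:6]=[C:7]([N+](=O)[O-])[CH:4]=[CH:3]1`, a trimethylsilyl group sits on the ring carbon C6 and a nitro group on the neighbouring ring carbon C7. Both sides of the reaction are cyclopentadiene rings, built from the same five carbons: C6, C8, C3, C4 and C7. On the left, C6 is the one ring atom with four single bonds, and these go to the silicon Si2, to one hydrogen, to C7 and to C8. The remaining four ring atoms are joined by two double bonds, C8-C3 and C4-C7, with the single bond C3-C4 between them. C7 carries the nitro group, while C8, C3 and C4 each carry one hydrogen.

On the right, the silicon stands on C8, the ring neighbour of C6 that bears no nitro group. C8 is now the ring atom with four single bonds, and C6 carries one hydrogen. The nitro group stays on C7, and no bond of the ring is cut, so the ring stays five-membered. The trimethylsilyl group has therefore passed from one ring carbon to the next.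

Six bonds are involved in this single step. Si2-C8 forms and Si2-C6 breaks. In the ring, C6-C7 rises to a double bond and C3-C4 rises to a double bond, whereas C8-C3 drops to a single bond and C4-C7 drops to a single bond. C7 holds a double bond on both sides of the reaction, to C4 on the left and to C6 on the right. C3 and C4 also hold one double bond on each side, with a change of partner. C6 and C8 exchange their roles, and each is drawn with a defined configuration at the end where it carries the silicon.

Each number in a solvent rests on single points at the gas-phase geometries, in electronic energy at B3LYP-D3(BJ)/def2-SVP, and is set against the gas phase; the barrier is counted from the minimum at the reactant end of the path; up to 0.5 kcal/mol counts as about the same. The calculation gives this passage of the silicon from C6 to C8 a barrier of 13.6 kcal/mol in the gas phase. Acetonitrile lowers the barrier by 1.7 kcal/mol in the conductor-like model and lowers it by 1.6 kcal/mol in SMD. Toluene lowers the barrier by 0.9 kcal/mol in the conductor-like model and lowers it by 0.7 kcal/mol in SMD. Acetonitrile leaves the barrier 0.8 kcal/mol below where toluene leaves it, both in the conductor-like model. By charge is meant the IAO charge. As drawn, the labelled atoms are the silicon Si2 and the five ring carbons C6, C8, C3, C4 and C7, and the bonds that change at them are Si2-C8, Si2-C6, C6-C7, C3-C4, C8-C3 and C4-C7. The labelled atoms bear about as much charge, whatever its sign, at the transition state as at the reactant end of the path. Take 100 steps computed alike whose labelled atoms bear about as much charge, signs aside, at the transition state: acetonitrile in the conductor-like model lowers the barrier in 54 of them, leaves it about the same in 33 and raises it in 13; this step is among the 54 with the lower barrier; in SMD acetonitrile lowers this step's barrier.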